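`c1cc([NH2:8])[cH:2][nH]1`

Look at the bonds you have to change: C2-H2 breaks and N8-H2 forms. That is the whole step, one hydrogen passed from a ring carbon to the nitrogen of the amino group on the neighbouring ring carbon. Written out with its labels it is `c1cc([NH2:8])[cH:2][nH]1>>c1cc([NH3+:8])[c-:2][nH]1`.

What do the drawings tell you? The starting molecule `[NH2:8]c1cc[nH][cH:2]1` is a five-membered ring with one ring nitrogen, and it carries no formal charge anywhere. In `[NH3+:8]c1[c-:2][nH]cc1` the amino nitrogen N8 holds three hydrogens and a formal positive charge, while C2 is left with a formal negative charge. You see two charges where there were none, on atoms that sit two bonds apart.

Now you need energies, and for those a convention. Here it is: energies are given in electronic energy at B3LYP-D3(BJ)/def2-SVP in the gas phase, unless something else is named, and a barrier is counted from the minimum at the reactant end of the path. The saddle point and the minima on both sides of it were optimised at B3LYP-D3(BJ)/def2-SVP, and each other level is a single point on those structures.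

Two questions are open. How high is the saddle point above the starting minimum? And how does that number read when other levels evaluate the same set of structures?

Take the barriers in turn. For the hydrogen transfer the calculation finds a barrier in electronic energy above the minimum at the reactant end of the path at B3LYP-D3(BJ)/def2-SVP in the gas phase that comes to 74.3 kcal/mol. Next in the row of levels you get a barrier in electronic energy above the minimum at the reactant end of the path at M06-2X/def2-TZVP//B3LYP-D3(BJ)/def2-SVP in the gas phase that comes to 74.5 kcal/mol. The third level yields a barrier in electronic energy above the minimum at the reactant end of the path at ωB97M-V/def2-TZVP//B3LYP-D3(BJ)/def2-SVP in the gas phase that comes to 73.9 kcal/mol.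

Where does the path end? The charge-separated product comes out with a reaction energy of 66.5 kcal/mol in electronic energy between the minima at the two ends of the path at B3LYP-D3(BJ)/def2-SVP in the gas phase. On the same structures you find a reaction energy of 63.8 kcal/mol in electronic energy between the minima at the two ends of the path at M06-2X/def2-TZVP//B3LYP-D3(BJ)/def2-SVP in the gas phase. The remaining value is a reaction energy of 63.1 kcal/mol in electronic energy between the minima at the two ends of the path at ωB97M-V/def2-TZVP//B3LYP-D3(BJ)/def2-SVP in the gas phase.

Now set each barrier against that of the geometry's own level. For the second level, in electronic energy in the gas phase, the change from B3LYP-D3(BJ)/def2-SVP to M06-2X/def2-TZVP//B3LYP-D3(BJ)/def2-SVP moves the barrier, counted from the minimum at the reactant end of the path, by 0.2 kcal/mol, which counts as about the same. For the third, in electronic energy in the gas phase, the change from B3LYP-D3(BJ)/def2-SVP to ωB97M-V/def2-TZVP//B3LYP-D3(BJ)/def2-SVP moves the barrier, counted from the minimum at the reactant end of the path, by 0.4 kcal/mol, which counts as about the same.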